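"When somebody tells me the barrier of this step, what exactly are they telling me?"

Start from the drawing, which is all we need for now: `c1cc[c:6]([O:9][C:7](C2CCC2)=[S:1])cc1>>c1cc[c:6]([S:1][C:7](C2CCC2)=[O:9])cc1`. C6-S1 has to form and C6-O9 has to break. On the left the phenyl ring hangs on O9, and on the right it hangs on S1. Between C7 and its two heteroatoms the drawing also changes: O9-C7 rises to a double bond and C7-S1 drops to a single bond. The four-membered carbon ring is drawn alike on both sides. As drawn, from left to right, this step is a 1,3 shift of an aryl group from oxygen to sulfur in O-aryl thiono compounds.

Between those two structures the path crosses one saddle point. A barrier is a difference: the energy of that saddle point minus the energy of a starting minimum. A difference like that tells you nothing until you know how both energies were obtained and which minimum serves as the zero. So three questions are open. How high does the saddle point stand above the reactant? Does that height stay put when other levels are applied to the same structures? And where does the step lead once the saddle point is passed?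

Before any figure, we fix the convention: unless something else is named, an energy here is an electronic energy at ωB97M-V/def2-TZVP on geometries from B3LYP-D3(BJ)/def2-SVP in the gas phase and a barrier is counted from the reactant at its lowest located minimum. With that settled, the calculation arrives at a barrier that comes to 44.6 kcal/mol above the reactant at its lowest located minimum, in electronic energy at ωB97M-V/def2-TZVP//B3LYP-D3(BJ)/def2-SVP in the gas phase.

That figure belongs to one level, and the second question asks about the others. Keeping the structures of the saddle point and of the minima on both sides as B3LYP-D3(BJ)/def2-SVP gave them, the barrier in electronic energy above the reactant at its lowest located minimum in the gas phase is 42.6 kcal/mol at B3LYP-D3(BJ)/def2-SVP, 42.2 kcal/mol at B3LYP-D3(BJ)/6-31G(d), 43.8 kcal/mol at PBE0-D3(BJ)/def2-SVP, 47.1 kcal/mol at ωB97X-D/def2-SVP and 44.6 kcal/mol at ωB97M-V/def2-TZVP.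

A shift is a difference between two barriers of one saddle point, and we can take the alternatives one at a time. Begin with this one: going from B3LYP-D3(BJ)/def2-SVP to B3LYP-D3(BJ)/6-31G(d)//B3LYP-D3(BJ)/def2-SVP, in electronic energy in the gas phase, moves the barrier, counted from the reactant at its lowest located minimum, by 0.4 kcal/mol: the two values count as about the same. On to the next: going from B3LYP-D3(BJ)/def2-SVP to PBE0-D3(BJ)/def2-SVP//B3LYP-D3(BJ)/def2-SVP, in electronic energy in the gas phase, raises the barrier, counted from the reactant at its lowest located minimum, by 1.2 kcal/mol. And the third: going from B3LYP-D3(BJ)/def2-SVP to ωB97X-D/def2-SVP//B3LYP-D3(BJ)/def2-SVP, in electronic energy in the gas phase, raises the barrier, counted from the reactant at its lowest located minimum, by 4.5 kcal/mol.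

That leaves the third question, the far end of the path. The step has a -9.4 kcal/mol reaction energy between the minima at the two ends of the path, in electronic energy at B3LYP-D3(BJ)/def2-SVP in the gas phase. The same step shows a -10.0 kcal/mol reaction energy between the minima at the two ends of the path, in electronic energy at ωB97M-V/def2-TZVP//B3LYP-D3(BJ)/def2-SVP in the gas phase.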